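Groups first, as drawn in `C[CH:9](C)[C:8](=[O:3])[N-:1][N+:4](C)(C)C>>C[CH:9](C)[N:1]=[C:8]=[O:3].C[N:4](C)C`: the acyl carbon C8 has O3 double-bonded to it, with the isopropyl group attached through C9 on one side and the nitrogen N1 on the other.

The step drawn here, read from left to right, is a Curtius-type rearrangement of an N-acyl aminimide, the carbon group passing from the acyl carbon to nitrogen as the tertiary amine leaves.

The left side is a single molecule, overall neutral, with formal charges on two adjacent atoms. N1 bears the minus charge and has just two neighbours, C8 and N4. N4 bears the plus charge and has three methyl groups as its other substituents. C9 carries one hydrogen and two methyl groups, and its fourth bond is to C8.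

The right side has two molecules. One is isopropyl isocyanate: N1 is bonded to C9 and double-bonded to C8, and C8 is double-bonded to O3. The other is trimethylamine, in which N4 has only its three methyl groups as neighbours. Neither N1 nor N4 bears a formal charge on the product side.

C9-N1 forms. C9-C8 breaks, and N1-N4 breaks. C8-N1 rises to a double bond. On the product side, C8 has two neighbours, N1 and O3, and no bond to any carbon.

The energies are electronic, in the gas phase; each reaction energy is taken between the separate, relaxed molecules of the two sides; the two levels differ in how the energy is computed, not in the structures: the geometries are those of B3LYP-D3(BJ)/def2-SVP.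

From B3LYP-D3(BJ)/def2-SVP to ωB97M-V/def2-TZVP this step's reaction energy goes from -19.6 kcal/mol to -16.6 kcal/mol: the reaction energy shifts by +3.0 kcal/mol.

Within the class, over 33 counted steps, the shift has a median of +3.1 kcal/mol, eight of ten from +2.3 kcal/mol to +3.3 kcal/mol; among those counted, this step lies inside that span.

As to a further step of the class, its reaction energy at B3LYP-D3(BJ)/def2-SVP plus 3.1 kcal/mol stands for the one at ωB97M-V/def2-TZVP, allowing 0.8 kcal/mol, as far as that span reaches from the median; the margin is on the shift between the two levels alone, not on how accurate either level is.

Worked on this step, -19.6 kcal/mol plus 3.1 kcal/mol makes -16.5 kcal/mol; at ωB97M-V/def2-TZVP the calculation gives -16.6 kcal/mol; the two values lie 0.1 kcal/mol apart, inside the margin; if the 3.1 kcal/mol is left out, the gap comes to 3.0 kcal/mol.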